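`OC[C@H:8]([C:7]#[CH:4])[CH:2]=[O:6]`

Both molecules carry the same three things on C8: a hydrogen, an aldehyde group and a terminal alkyne. The fourth position differs. In `[CH:4]#[C:7][C@H:8]([CH:2]=[O:6])CO` it holds a hydroxymethyl group, and in `[CH:4]#[C:7][C@@H:8](O)[CH:2]=[O:6]` it holds a hydroxy group, with the oxygen bonded directly to C8. The group that varies therefore stands on an atom that loses a bond in the reaction, and it stands next to the alkyne carbon C7.

What has to happen? In one step, C2-H2 breaks, C4-H2 forms and C8-C2 breaks. Carbon monoxide departs, and `C=C=CCO` or `C=C=CO` remains, an allene in each case.

What should the varied group do to this step? The forecaster reasoned that C8 would flatten as C8-C2 loosened. From the structures one would expect the electrons of that bond to drift toward the departing carbon and leave C8 electron poor. The forecaster reasoned that a hydroxy group on C8 would donate lone pair density into the developing empty orbital. The forecaster argued that the oxygen of the hydroxymethyl group would be insulated by a saturated carbon and could offer no such donation. The forecaster expected the hydroxy member to have the lower barrier, and it guessed the gap from that donation alone.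

What follows is electronic energy at ωB97M-V/def2-TZVP on geometries from B3LYP-D3(BJ)/def2-SVP in the gas phase wherever nothing else is named, with each barrier counted from the minimum at the reactant end of the path. On the order of the two members, the blind forecast that the hydroxy member would have the lower barrier holds: the barrier in electronic energy above the minimum at the reactant end of the path at ωB97M-V/def2-TZVP//B3LYP-D3(BJ)/def2-SVP in the gas phase for the hydroxymethyl member, 48.0 kcal/mol, is higher than that for the hydroxy member, 45.7 kcal/mol. The blind forecast of 3.0 kcal/mol for the gap by which the hydroxy member would lie below the other, both barriers taken in electronic energy above the minimum at the reactant end of the path at ωB97M-V/def2-TZVP//B3LYP-D3(BJ)/def2-SVP in the gas phase, came out 0.7 kcal/mol too large, which counts as a hit.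

How large is the effect on the barrier? Across the pair, the barrier in electronic energy above the minimum at the reactant end of the path at ωB97M-V/def2-TZVP//B3LYP-D3(BJ)/def2-SVP in the gas phase of the hydroxy member lies 2.3 kcal/mol below that of the hydroxymethyl member.

What do the reacting bonds look like at the top of each path? By bond order is meant the Wiberg bond order in the IAO basis, at B3LYP-D3(BJ)/def2-SVP. The bond to ask about is C8-C2, on the carbon that carries the varied group. The optimised structure of one member has lengths of 1.44 Å for C4-H2 and 1.40 Å for C2-H2 and 2.00 Å for C8-C2 at the transition state of the hydroxymethyl member. The other member has lengths of 1.48 Å for C4-H2 and 1.36 Å for C2-H2 and 2.00 Å for C8-C2 at the transition state of the hydroxy member. The two members are about the same in the C8-C2 distance, the mean share of their change in bond order that the three forming and breaking bonds have made and the synchronicity, all at the transition state.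

What happens to the hydrogen in transit? At the carbon it leaves, C2-H2 at the transition state of the hydroxy member, 1.36 Å, is shorter than that bond at the transition state of the hydroxymethyl member, 1.40 Å. At the carbon it reaches, C4-H2 at the transition state of the hydroxy member, 1.48 Å, is longer than that bond at the transition state of the hydroxymethyl member, 1.44 Å. At the transition state of the hydroxymethyl member, C2-H2 and C4-H2 are about equally far along. Along the path as a whole, the transition state is central in both members.

Where does the step end? Both paths finish at carbon monoxide and an allene, and the reaction energy in electronic energy between the minima at the two ends of the path at ωB97M-V/def2-TZVP//B3LYP-D3(BJ)/def2-SVP in the gas phase for the hydroxy member, -4.9 kcal/mol, is lower than that for the hydroxymethyl member, -3.0 kcal/mol.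

How far does the effect hang on the method? The hydroxymethyl member shows a 44.9 kcal/mol barrier in electronic energy above the minimum at the reactant end of the path at B3LYP-D3(BJ)/def2-SVP in the gas phase for the hydroxymethyl member. The hydroxy member comes to a 41.2 kcal/mol barrier in electronic energy above the minimum at the reactant end of the path at B3LYP-D3(BJ)/def2-SVP in the gas phase for the hydroxy member.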